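Take the reactant first, `N#CC[C@@H:1]([CH:2]=[CH2:8])[O:7][C:5]#[N:3]`, and read off what sits on C1. That carbon carries one hydrogen, a cyanomethyl group, a vinyl group and the oxygen O7, and as drawn it is a stereocentre. The vinyl group is made up of C2 and the end methylene C8, joined by a double bond. O7 is bonded to C5, and C5 is triple-bonded to N3. That end of the molecule is a cyanate: an oxygen with a cyano group on it. The molecule holds two cyano groups, then, and the one on the cyanomethyl arm carries no labels and is drawn alike on both sides of the reaction.

Now the product, `N#CC/[CH:1]=[CH:2]/[CH2:8][N:3]=[C:5]=[O:7]`. C8 is a methylene bonded to N3, and N3, C5 and O7 make up an isocyanate group. C1 and C2 are the two carbons of a double bond, drawn trans, with the cyanomethyl group on C1 and the methylene C8 on C2. The stereocentre of the reactant is gone.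

Set the two drawings side by side and the bookkeeping is short. Every atom of the reactant turns up in the product, so this is an isomerisation. The cyanate lets go of C1 at its oxygen and takes hold of C8 at its nitrogen, and the carbon-carbon double bond of the chain shifts along by one position. At the saddle point the reacting atoms form a ring of six atoms: C1, C2, C8, N3, C5 and O7.

Each number in a solvent rests on single points at the gas-phase geometries, in electronic energy at B3LYP-D3(BJ)/def2-SVP, and is set against the gas phase; the barrier is counted from the minimum at the reactant end of the path; up to 0.5 kcal/mol counts as about the same. For this rearrangement the calculation gives a barrier of 14.0 kcal/mol in the gas phase. For acetonitrile, the conductor-like model lowers the barrier by 0.7 kcal/mol; SMD lowers it by 1.6 kcal/mol. For toluene, the conductor-like model lowers the barrier by 0.4 kcal/mol; SMD lowers it by 1.2 kcal/mol: the first counts as about the same as in the gas phase. Acetonitrile and toluene leave the barrier about where the other does, 0.3 kcal/mol apart, both in the conductor-like model. The charges are IAO charges. The labelled atoms are C1, C2 and C8 of the allyl chain and O7, C5 and N3 of the cyanate: N3-C8 forms, O7-C1 breaks, C5-O7 and C1-C2 each rise to a double bond, N3-C5 drops to a double bond, and C2-C8 drops to a single bond. Signs aside, the labelled atoms bear about as much charge at the transition state as at the reactant end of the path. In every 100 steps computed alike whose labelled atoms bear about as much charge, signs aside, at the transition state, acetonitrile in the conductor-like model lowers the barrier in 51, raises it in 16 and leaves it about the same in 33: this step belongs to the 51 with the lower barrier; in SMD acetonitrile lowers this step's barrier.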